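A: We start at the reactant end of the path, with `CC(C)O[C:2](=[CH2:8])[CH2:1][S@@:5](C)=[O:6]`. Sulfur S5 carries a methyl group and the oxygen O6, and it is bonded to the methylene carbon C1. C1 is joined to C2, and C2 bears the isopropoxy group and a double bond to the terminal methylene carbon C8.

B: Then give me the whole step, both sides.

A: The step runs `CC(C)O[C:2](=[CH2:8])[CH2:1][S@@:5](C)=[O:6]>>CC(C)O[C:2]([CH2:8][O:6][S:5]C)=[CH2:1]`. As drawn, from left to right, this step is a [2,3]-sigmatropic rearrangement of an allylic sulfoxide or selenoxide (the Mislow-Evans type).

B: Read the right-hand side for me, atom by atom.

A: O6 now stands between S5 and C8, so S5 keeps its methyl group and has no link to C1. C2 keeps the isopropoxy group, and its double bond now goes to C1. C8 is now a methylene carbon joined to C2 and O6.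

B: Start with the bonds as drawn.

A: On the drawing, C8-O6 forms and C1-S5 breaks. C2-C1 rises to a double bond, while C8-C2 and S5-O6 each drop to a single bond. At the transition state the reacting atoms form a ring of five atoms: C1, C2, C8, O6 and S5.

B: Fix the terms for the numbers.

A: Energies are given in electronic energy at B3LYP-D3(BJ)/def2-SVP in the gas phase, unless something else is named, and a barrier is counted from the minimum at the reactant end of the path. The bond orders are of Wiberg's kind, in the IAO basis.

B: Then take C8-O6 and C1-S5 at the opening of the stretch where the bonds change.

A: At 2% of the stretch of the path in which the bonds change the electronic energy at B3LYP-D3(BJ)/def2-SVP in the gas phase is 4.3 kcal/mol above the minimum at the reactant end of the path, with C8-O6 at 2.78 Å (bond order 0.03), C1-S5 at 1.97 Å (0.74).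

B: Where does the transition state lie?

A: The transition state lies at 61% of the stretch of the path in which the bonds change. In the calculation the climb to it comes out as a 16.6 kcal/mol barrier in electronic energy above the minimum at the reactant end of the path at B3LYP-D3(BJ)/def2-SVP in the gas phase, and beside it stands a 32.2 kcal/mol barrier in electronic energy above the minimum at the reactant end of the path at ωB97M-V/def2-TZVP//B3LYP-D3(BJ)/def2-SVP in the gas phase.

B: How far have the bond changes come there?

A: Judged by how far the bond changes have come at the transition state, 51% on average (under 40% early, over 60% late), the transition state is central; the per cent of the stretch says where it lies on the way, which is another measure.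

B: Do C1-S5 and C8-O6 change together or one after the other?

A: Along the path C1-S5 changes before C8-O6. C1-S5 reaches half of its change at 48% of the stretch of the path in which the bonds change, and C8-O6 reaches half of its change at 70% of that stretch. Along the path the bonds change in one stage.

B: Which of the two has come further at the transition state?

A: C1-S5 is further along than C8-O6 at the transition state.

B: Now C8-O6 and C1-S5 on the product side of the transition state.

A: At 74% of the stretch of the path in which the bonds change the electronic energy at B3LYP-D3(BJ)/def2-SVP in the gas phase is 15.3 kcal/mol above the minimum at the reactant end of the path, with C8-O6 at 1.89 Å (bond order 0.54), C1-S5 at 2.69 Å (0.18). The point at 74% of that stretch is not the path's end: its energy stands 22.4 kcal/mol above the minimum at the product end of the path. The calculation gives a reaction energy in electronic energy between the minima at the two ends of the path at B3LYP-D3(BJ)/def2-SVP in the gas phase that comes to -7.1 kcal/mol. Oxidised sulfur needs a larger basis than def2-SVP. B3LYP-D3(BJ)/def2-SVP puts this step's reaction energy too low: on the same geometries ωB97M-V/def2-TZVP gives +4.2 kcal/mol. In electronic energy the step is therefore uphill, not downhill.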